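`C1CCC(C[C:3](=[O:7])[CH2:5][SiH3:8])C1`

The carbonyl carbon C3 carries O7 and two methylene neighbours: C5, which bears a silyl group with three hydrogens on Si8, and a second methylene carbon that links C3 to a cyclopentyl ring of five carbons. The reaction as drawn is `C1CCC(C[C:3](=[O:7])[CH2:5][SiH3:8])C1>>C1CCC(C[C:3]([O:7][SiH3:8])=[CH2:5])C1`. The Si8-O7 bond forms and the Si8-C5 bond breaks, while C5-C3 gains double-bond character and C3-O7 drops to a single bond. The step drawn here, read from left to right, is a 1,3-shift of a silyl group from carbon to oxygen.

From these structures the forecaster pictured silicon bridging C5 and O7 at the saddle point. It reasoned that the size of silicon and its low-lying acceptor orbitals should make such bridging tolerable. The forecaster expected the oxygen lone pair to attack silicon and the carbon-silicon bond to polarize toward carbon. It thought that bending the carbonyl and the silyl group toward each other should cost energy. Partial carbanion character on C5 was expected to add to that cost. The forecaster judged that the alkyl chain on C3 would neither help nor impede the shift. For the overall energy, the forecaster reasoned that the new silicon-oxygen bond should be much stronger than the lost silicon-carbon bond. That gain should outweigh the exchange of the carbonyl double bond for a weaker carbon-carbon double bond. It expected the step to release energy clearly.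

The question now is how high the saddle point stands, and which number counts as its height. For the energies, here the level is ωB97M-V/def2-TZVP//B3LYP-D3(BJ)/def2-SVP in the gas phase, energies are told in electronic energy and a barrier is measured from the reactant at its lowest located minimum, save where something else is named. The saddle point has a barrier of 28.7 kcal/mol in electronic energy above the reactant at its lowest located minimum at ωB97M-V/def2-TZVP//B3LYP-D3(BJ)/def2-SVP in the gas phase. The blind forecast of 31.0 kcal/mol for the barrier in electronic energy above the reactant at its lowest located minimum at ωB97M-V/def2-TZVP//B3LYP-D3(BJ)/def2-SVP in the gas phase proved 2.3 kcal/mol too high. Zero-point energy enters next, with a barrier of 28.7 kcal/mol in electronic energy with zero-point energy above the reactant at its lowest located minimum at ωB97M-V/def2-TZVP//B3LYP-D3(BJ)/def2-SVP in the gas phase. Enthalpy comes with a barrier of 27.9 kcal/mol in enthalpy above the reactant at its lowest located minimum at ωB97M-V/def2-TZVP//B3LYP-D3(BJ)/def2-SVP in the gas phase.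

The quantity that enters the rate of a step is the difference between the saddle point and the reactant with all thermal motion counted. The harmonic treatment yields a barrier of 31.3 kcal/mol in free energy (harmonic, 1 atm) above the reactant at its lowest located minimum at ωB97M-V/def2-TZVP//B3LYP-D3(BJ)/def2-SVP in the gas phase. At the other standard state stands a barrier of 31.3 kcal/mol in free energy (harmonic, 1 M) above the reactant at its lowest located minimum at ωB97M-V/def2-TZVP//B3LYP-D3(BJ)/def2-SVP in the gas phase. The treatment of low modes brings a barrier of 30.2 kcal/mol in free energy (low modes after Grimme, 1 atm) above the reactant at its lowest located minimum at ωB97M-V/def2-TZVP//B3LYP-D3(BJ)/def2-SVP in the gas phase. With that treatment at the other standard state, the calculation has a barrier of 30.2 kcal/mol in free energy (low modes after Grimme, 1 M) above the reactant at its lowest located minimum at ωB97M-V/def2-TZVP//B3LYP-D3(BJ)/def2-SVP in the gas phase.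

The count can also begin at the minimum from which the path itself sets out. The same saddle point then has a barrier of 26.1 kcal/mol in electronic energy above the minimum at the reactant end of the path at ωB97M-V/def2-TZVP//B3LYP-D3(BJ)/def2-SVP in the gas phase.

Now to where the step leads. The step has a reaction energy of -7.2 kcal/mol in electronic energy between the reactant and the product, each at its lowest located minimum at ωB97M-V/def2-TZVP//B3LYP-D3(BJ)/def2-SVP in the gas phase. The blind forecast of -10.0 kcal/mol for the reaction energy in electronic energy between the reactant and the product, each at its lowest located minimum at ωB97M-V/def2-TZVP//B3LYP-D3(BJ)/def2-SVP in the gas phase proved 2.8 kcal/mol too low. The path has a reaction energy of -8.5 kcal/mol in electronic energy between the minima at the two ends of the path at ωB97M-V/def2-TZVP//B3LYP-D3(BJ)/def2-SVP in the gas phase. The calculation also has a reaction energy of -6.3 kcal/mol in electronic energy between the minima at the two ends of the path at B3LYP-D3(BJ)/def2-SVP in the gas phase.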